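`CC[C:8]#[N+:1][O-:3].C[C:9]1=[CH:4]C1`

Two bonds have to be made: C8-C4 forms between the nitrile oxide carbon and the unsubstituted ring carbon of the alkene, and O3-C9 forms between the oxide oxygen and the methyl-bearing ring carbon. No bond is broken outright. The three-atom unit C8, N1, O3 belongs to `CC[C:8]#[N+:1][O-:3]`, in which C8 carries an ethyl group, N1 a formal positive charge and O3 a formal negative charge. The two-atom unit C9, C4 is the double bond of `C[C:9]1=[CH:4]C1`, a three-membered carbocycle whose third member is a methylene group. In the drawn product `CC[C:8]1=[N:1][O:3][C@@:9]2(C)C[C@@H:4]12` the formal charges are gone. C8-N1 drops to a double bond, and C4-C9 drops to a single bond. The product holds a new five-membered heterocycle, and this shares the C4-C9 edge with the three-membered carbocycle, which stays intact. At the saddle point the reacting atoms C8, N1, O3, C9 and C4 form a ring of five atoms.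

The saddle point and the minima on both sides were optimised at B3LYP-D3(BJ)/def2-SVP in the gas phase; every other level enters as a single point on those structures. How high is the barrier at the level of the geometries, and what do the other levels give for the same step? A convention is needed for the energies: barriers are counted from the separated molecules; unless something else is named they are given in electronic energy, in the gas phase, at B3LYP-D3(BJ)/def2-SVP. For the approach of the two molecules the calculation finds a barrier of 6.0 kcal/mol in electronic energy above the separated molecules at B3LYP-D3(BJ)/def2-SVP in the gas phase. The ring closure comes with a reaction energy of -67.6 kcal/mol in electronic energy between the separate, relaxed molecules of the two sides at B3LYP-D3(BJ)/def2-SVP in the gas phase.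

The list of other levels begins with the one that keeps the functional of the geometries and changes the basis set. There the single points yield a barrier of 8.4 kcal/mol in electronic energy above the separated molecules at B3LYP-D3(BJ)/def2-TZVP//B3LYP-D3(BJ)/def2-SVP in the gas phase, beside a reaction energy of -63.4 kcal/mol in electronic energy between the separate, relaxed molecules of the two sides at B3LYP-D3(BJ)/def2-TZVP//B3LYP-D3(BJ)/def2-SVP in the gas phase. Against the level of the geometries, going from B3LYP-D3(BJ)/def2-SVP to B3LYP-D3(BJ)/def2-TZVP//B3LYP-D3(BJ)/def2-SVP, in electronic energy in the gas phase, raises the barrier, counted from the separated molecules, by 2.4 kcal/mol.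

Next stands a level with another functional and another basis set. It assigns to the step a barrier of 9.5 kcal/mol in electronic energy above the separated molecules at M06-2X/6-31G(d)//B3LYP-D3(BJ)/def2-SVP in the gas phase, and to the product side a reaction energy of -76.0 kcal/mol in electronic energy between the separate, relaxed molecules of the two sides at M06-2X/6-31G(d)//B3LYP-D3(BJ)/def2-SVP in the gas phase. As for the difference, going from B3LYP-D3(BJ)/def2-SVP to M06-2X/6-31G(d)//B3LYP-D3(BJ)/def2-SVP, in electronic energy in the gas phase, raises the barrier, counted from the separated molecules, by 3.4 kcal/mol.

Two levels share one range-separated functional and differ in their basis sets. With one of them the step has a barrier of 10.5 kcal/mol in electronic energy above the separated molecules at ωB97X-D/6-311+G(d,p)//B3LYP-D3(BJ)/def2-SVP in the gas phase; here going from B3LYP-D3(BJ)/def2-SVP to ωB97X-D/6-311+G(d,p)//B3LYP-D3(BJ)/def2-SVP, in electronic energy in the gas phase, raises the barrier, counted from the separated molecules, by 4.5 kcal/mol. With the other the result is a barrier of 11.9 kcal/mol in electronic energy above the separated molecules at ωB97X-D/def2-TZVP//B3LYP-D3(BJ)/def2-SVP in the gas phase, and going from B3LYP-D3(BJ)/def2-SVP to ωB97X-D/def2-TZVP//B3LYP-D3(BJ)/def2-SVP, in electronic energy in the gas phase, raises the barrier, counted from the separated molecules, by 5.9 kcal/mol.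

What remains is the level with the related functional. Its single points place the saddle point at a barrier of 10.0 kcal/mol in electronic energy above the separated molecules at ωB97M-V/def2-TZVP//B3LYP-D3(BJ)/def2-SVP in the gas phase. The accompanying value for the whole step is a reaction energy of -74.2 kcal/mol in electronic energy between the separate, relaxed molecules of the two sides at ωB97M-V/def2-TZVP//B3LYP-D3(BJ)/def2-SVP in the gas phase. Set against the starting level, going from B3LYP-D3(BJ)/def2-SVP to ωB97M-V/def2-TZVP//B3LYP-D3(BJ)/def2-SVP, in electronic energy in the gas phase, raises the barrier, counted from the separated molecules, by 3.9 kcal/mol.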